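Read from left to right, the step is `CC(C)/[CH:6]=[S+:9]/[O-:1].C/[CH:7]=[CH:2]\CC#N>>CC(C)[C@H:6]1[S:9][O:1][C@H:7](C)[C@@H:2]1CC#N`. In the left-hand molecule, C6 carries an isopropyl group and is doubly bonded to S9, which in turn bears O1. In the right-hand molecule, the alkene carbon C7 carries a methyl group, and its partner C2 carries a methylene bearing the cyano group. Comparing the two sides, C6-C2 forms and O1-C7 forms, so C6, S9, O1, C7 and C2 close a five-membered ring in the product. C2-C7 drops to a single bond, and so does C6-S9. As drawn, from left to right, this step is a 1,3-dipolar cycloaddition of a sulfine (a thiocarbonyl oxide) to an alkene. This sulfine has two forms, and this step starts from the one with the larger group on carbon across from the oxygen; its barrier and reaction energy count from that form alone.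

The saddle point and the minima on both sides were optimised at B3LYP-D3(BJ)/def2-SVP, and every other level here is a single point on those geometries. At the saddle point the reacting atoms form a ring of five atoms, and the arrangement is exo, with the methyl group as the reference. What barrier does this saddle point carry at the geometry's own level? What does each of the other two levels do to that number?

As to the numbers, unless the sentence names something else, read every energy as electronic energy at B3LYP-D3(BJ)/def2-SVP in the gas phase and every barrier as measured from the separated molecules. The shifts come ahead of the barriers, and the level with the same basis set comes first. Set against B3LYP-D3(BJ)/def2-SVP, B3LYP/def2-SVP//B3LYP-D3(BJ)/def2-SVP raises the barrier, counted from the separated molecules, by 10.6 kcal/mol; both barriers are in electronic energy in the gas phase. The level with another functional and another basis set comes next. Set against B3LYP-D3(BJ)/def2-SVP, ωB97M-V/def2-TZVP//B3LYP-D3(BJ)/def2-SVP raises the barrier, counted from the separated molecules, by 11.1 kcal/mol; both barriers are in electronic energy in the gas phase. And the barriers themselves, taken level by level? On the geometries optimised at B3LYP-D3(BJ)/def2-SVP, the saddle point's and those of the minima on both sides, the barrier in electronic energy above the separated molecules in the gas phase comes to 8.1 kcal/mol at B3LYP-D3(BJ)/def2-SVP, 18.7 kcal/mol at B3LYP/def2-SVP and 19.2 kcal/mol at ωB97M-V/def2-TZVP.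

The reaction energies form a separate question, asked of the same structures and taken in the same order of levels. The calculation at the geometry's own level returns a -46.2 kcal/mol reaction energy at B3LYP-D3(BJ)/def2-SVP in the gas phase, in electronic energy, between the separate, relaxed molecules of the two sides. The level with the same basis set gives a -35.5 kcal/mol reaction energy at B3LYP/def2-SVP//B3LYP-D3(BJ)/def2-SVP in the gas phase, in electronic energy, between the separate, relaxed molecules of the two sides. The third level closes the series with a -37.8 kcal/mol reaction energy at ωB97M-V/def2-TZVP//B3LYP-D3(BJ)/def2-SVP in the gas phase, in electronic energy, between the separate, relaxed molecules of the two sides.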